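How far has the one new bond come when this step reaches its saddle point? The step is drawn as `C[C:9]([C-:1](C#N)[N+:2](c1cccc(C#N)c1)=[CH2:5])=[O:6]>>C[C:9]1=[C:1](C#N)[N:2](c2cccc(C#N)c2)[CH2:5][O:6]1`. As drawn, from left to right, this step is a ring closure of an acyl azomethine ylide to a 4-oxazoline. In the reactant, C1 carries the formal negative charge and N2 the formal positive one. C1 also bears a cyano group and is joined to C9, the carbonyl carbon of the acetyl group, whose oxygen is O6. N2 bears a phenyl ring with a cyano group and is doubly bonded to the methylene carbon C5. The drawn product has a five-membered ring and no formal charges. Reading the two structures atom by atom, C5-O6 forms and no bond breaks. C9-O6 drops to a single bond, N2-C5 drops to a single bond, and C1-C9 rises to a double bond. Three questions are open. How long is the new bond at the saddle point, how has each drawn change progressed there, and what happens to the charge on the two atoms that join?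

The optimised saddle point has C5-O6 measuring 2.10 Å at the transition state, and the path ends with C5-O6 measuring 1.43 Å at the product end of the path. By bond order is meant the Wiberg bond order in the IAO basis, by charge the IAO charge, at B3LYP-D3(BJ)/def2-SVP. The new link shows a C5-O6 bond order of 0.33 at the transition state, and C5-O6 has covered 28% of the way to its product bond order. The three bonds of the drawn rearrangement stand at a C1-C9 bond order of 1.30, an N2-C5 bond order of 1.43 and a C9-O6 bond order of 1.49. This is an early transition state, and the path has a single stage. For the methylene carbon, the calculation has a charge of -0.19 e on C5 at the reactant end of the path and a charge of -0.04 e on C5 at the transition state. The carbonyl oxygen carries a charge of -0.47 e on O6 at the reactant end of the path and a charge of -0.44 e on O6 at the transition state.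

How high is the climb to this point, and where does the step end? The level is ωB97M-V/def2-TZVP//B3LYP-D3(BJ)/def2-SVP in the gas phase, the energies are given in free energy (harmonic, 1 M) and a barrier is counted from the reactant at its lowest located minimum, unless something else is named. The calculation gives a barrier that comes to 5.6 kcal/mol above the reactant at its lowest located minimum, in free energy (harmonic, 1 M) at ωB97M-V/def2-TZVP//B3LYP-D3(BJ)/def2-SVP in the gas phase. Does a continuum around the molecule move that barrier? Going from the gas phase to the SMD (solvation model based on density) continuum model of acetonitrile at B3LYP-D3(BJ)/def2-SVP, in electronic energy, moves the barrier, counted from the reactant at its lowest located minimum, by 0.4 kcal/mol: the two values count as about the same. The step closes with a reaction energy that comes to -12.1 kcal/mol between the reactant and the product, each at its lowest located minimum, in free energy (harmonic, 1 M) at ωB97M-V/def2-TZVP//B3LYP-D3(BJ)/def2-SVP in the gas phase.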